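Looking at `c1c(O[C@@H]2[C@](CO)(CN(S(=O)(=O)c3ccc(Cl)cc3)C2)[OH:8])ccc(c1F)C#N.C1CCN(c2cc[n+:5]([C:6](=O)C(C)C)cc2)C1.CC(C([O-:2])=O)C>>[C@@H]1(Oc2ccc(C#N)c(c2)F)[C@](CO)(CN(C1)S(=O)(c1ccc(Cl)cc1)=O)[O:8][C:6](=O)C(C)C.C(C)(C([OH:2])=O)C.C1CCN(c2cc[n:5]cc2)C1`, the forecaster thought first of the isobutyrate as a general base, which should take H8 while O8 attacks C6. In kind, the step is an acyl transfer from an acyl pyridinium ion to an alcohol, with a carboxylate taking the proton. The forecaster saw the drawings, the changing bonds, the method and the questions, but no number. In the reactants C6 is bonded to N5, the ring nitrogen with the formal positive charge, and H8 is bonded to O8. In the products C6 is bonded to O8 and the former H8 to O2, and N5 is a neutral pyridine nitrogen.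

In the gas phase the forecaster pictured the reactants as a tight ion pair, with the carboxylate against the tertiary hydroxyl and near the cationic ring. It reasoned that some of that electrostatic stabilisation would have to be given up at the transition state. Charges held close together and a proton shuttle should keep that cost down, since no free alkoxide would appear. The main penalty was expected to come from the fully substituted ring carbon bearing O8 and the branched isopropyl group on C6.

For the bonds, the forecaster reasoned that an alcohol oxygen would become a strong nucleophile only once its proton had largely left. It thought that the carboxylate was a weaker base than an alkoxide, and it expected the proton to reach O2 only as O8 closed on C6. The forecaster expected H8 to lie on the O2 side, with H8-O2 stretched beyond a normal acid hydroxyl bond. O8-C6 should be partly formed at the saddle point.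

OrbMol v2 (a neural network potential) gave both geometries and energies. The potential approximates ωB97M-V/def2-TZVPD. A small network taught on like steps at the potential's target DFT level adjusted the electronic energies and left the geometries unchanged. The measure is gas-phase electronic energy, from the starting minimum; in that minimum the molecules form one complex. For this step the calculation yields a barrier of 14.3 kcal/mol, and the blind forecast of 14.0 kcal/mol for the barrier turned out 0.3 kcal/mol too low. Across the step as a whole stands a -13.2 kcal/mol reaction energy from start to end of the path, with the products together as one complex. Only one starting conformer and arrangement of the partners was followed.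

Now the geometry. GFN2-xTB provided the bond orders, of Wiberg's kind. Two bonds break, O8-H8 and C6-N5. The calculation sets O8-H8 at 1.01 Å at the path's start beside O8-H8 of length 1.49 Å at the transition state. Alongside it stands an O8-H8 bond order of 0.16. The link between the acyl carbon and the pyridine nitrogen shows C6-N5 of length 1.46 Å at the path's start beside C6-N5 at 1.51 Å in the transition structure. Its companion figure is a C6-N5 bond order of 0.85.

Two bonds form, O8-C6 and H8-O2. The new ester bond shows O8-C6 at 1.35 Å at the path's end. The optimised saddle point places O8-C6 at 1.94 Å in the transition structure, and the forecast of 1.75 Å for O8-C6 lay 0.19 Å too short. The same structure carries an O8-C6 bond order of 0.35.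

The proton's new partner O2 shows an H8-O2 bond order of 0.68. The acid formed has an H8-O2 distance of 0.97 Å in the path's last minimum. The calculation returns H8-O2 at 1.04 Å at the transition state, and the forecast of 1.15 Å for H8-O2 turned out 0.11 Å too long. The electronic energies hold no zero-point energy, while a hydrogen moves in this step. A hydrogen bond that is not drawn joins a hydroxyl hydrogen of the substrate that stays on its atom to a carbonyl oxygen of the isobutyryl pyrrolidinopyridinium at the transition state. At the end of this path the pyridine has left the carbon; a shallow tetrahedral adduct on the way is not ruled out at the reference level.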